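In `C[S@@:1](=[O:8])[C:7](C)(Cc1cccnc1)[CH3:5]>>C[S:1][OH:8].C[C:7](Cc1cccnc1)=[CH2:5]`, the sulfinyl sulfur S1 carries a methyl group and the oxygen O8, and its third partner is C7, which bears the methyl carbon C5, a further methyl group and a methylene arm ending in a pyridine ring. The step drawn here, read from left to right, is a sulfoxide syn elimination. S1 is drawn with a defined configuration, and the reactant is a chiral sulfoxide. The pyridine ring is six-membered, and the arm joins it at the ring carbon separated from the ring nitrogen by one further ring carbon. H5 is bonded to C5, and the reacting atoms form the chain H5, C5, C7, S1, O8. H5 passes from C5 to O8: the H5-C5 bond breaks and the new H5-O8 bond forms. The C7-S1 bond breaks, and C5-C7 rises to a double bond. One product, `C[S:1][OH:8]`, is methanesulfenic acid, with the methyl group on S1 and the former H5 on O8. The sulfur-oxygen bond, double as drawn in the reactant, is single in the acid. The other product, `[CH2:5]=[C:7](C)Cc1cccnc1`, is an alkene with a methylene end at C5. All barriers rest on electronic energies from B3LYP-D3(BJ)/def2-SVP; the zero of every barrier is the reactant at its lowest located minimum; the structures are the gas-phase ones throughout, and a solvent model is laid on them in single-point calculations. The barrier of this step is 24.0 kcal/mol in the gas phase, 26.2 kcal/mol in a conductor-like polarizable continuum model of acetonitrile: a change of +2.2 kcal/mol. In the class as counted, 127 steps, the shift of the barrier has +2.0 kcal/mol as its median and +0.8 kcal/mol to +3.0 kcal/mol as the span of eight in ten; this step is not one of the counted; it lies within that span. If a further step of this class is in question, add 2.0 kcal/mol to the value in the gas phase, and the result estimates that step's barrier in the conductor-like model of acetonitrile, in most cases within 1.2 kcal/mol (so far does the span reach from its median); the margin tells how well the one medium's barrier can stand in for the other's, nothing on the continuum model's accuracy; more than half of the median shift is margin here (1.2 kcal/mol of 2.0 kcal/mol): the direction carries to a further step, the size much less so. On the present step 24.0 kcal/mol plus 2.0 kcal/mol comes out at 26.0 kcal/mol; in the conductor-like model of acetonitrile the calculation finds 26.2 kcal/mol; the two lie 0.2 kcal/mol apart, inside the margin; had nothing been added, 2.2 kcal/mol would lie between the two.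

How often such an estimate holds was counted on some computed cases of the class; for further cases it may hold less often.

This step's gas-phase barrier is better taken from ωB97M-V/def2-TZVP, which on the same geometries gives 35.3 kcal/mol.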